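Note to self: read the drawing atom by atom. Groups on the reacting atoms in `COC(=O)[C:7]1=[C:5](C(=O)C(F)(F)F)[O:6][C:4](=[O:9])[C:10]1=[O:3]>>COC(=O)[C:7]([C:5](C(=O)C(F)(F)F)=[O:6])=[C:10]=[O:3].[C-:4]#[O+:9]`: C7 carries a methyl ester group and C5 carries a trifluoroacetyl group, and these two carbons share the ring double bond.

As drawn, from left to right, this step is a loss of carbon monoxide from a furan-2,3-dione to an alpha-oxoketene.

The reactant has a ring of five atoms: C7, C5, O6, C4 and C10. C4 is a lactone carbonyl carbon, double-bonded to O9 and single-bonded to the ring oxygen O6 and to C10. C10 is a ketone carbon, double-bonded to O3 and single-bonded to C7, which places two carbonyl groups on neighbouring ring atoms. O6 links C4 to C5.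

Two bonds break: O6-C4 and C4-C10. Both belong to C4, which leaves with O9 as carbon monoxide, the small product, drawn with a triple bond between C4 and O9, a formal minus charge on C4 and a formal plus charge on O9. The other product is an open chain. No bond forms between atoms that were apart in the reactant; the remaining changes are changes of order between neighbours. O6-C5 rises to a double bond, and C5 is now a ketone carbon right beside the trifluoroacetyl carbonyl. C7-C5 drops to a single bond. C10-C7 rises to a double bond. In the open chain, C10 has just two neighbours, C7 and O3, each joined to it by a double bond: this is the ketene unit. C7 has three carbon neighbours: the ester carbon, C10 and C5.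

Both levels are run on one set of geometries, from B3LYP-D3(BJ)/def2-SVP; a reaction energy is the difference between the separate, relaxed molecules of the two sides; the energies are electronic, in the gas phase. For this step the calculation gives a reaction energy of 10.3 kcal/mol at B3LYP/def2-SVP and of 13.3 kcal/mol at B3LYP-D3(BJ)/def2-SVP; the shift is +3.0 kcal/mol. For this class (350 counted steps), the shift has its median at +3.0 kcal/mol; +2.6 kcal/mol to +3.2 kcal/mol holds eight of ten; this step is among those counted and lies inside that span. For a further step of this class, add 3.0 kcal/mol to the value at B3LYP/def2-SVP, and the result estimates its reaction energy at B3LYP-D3(BJ)/def2-SVP, give or take 0.4 kcal/mol, that span's farthest reach from its median; the margin tells how well the one level can stand in for the other in this class, not how accurate either is. On this step 10.3 kcal/mol plus 3.0 kcal/mol gives 13.3 kcal/mol, which is the value computed at B3LYP-D3(BJ)/def2-SVP to the tenth.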